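What could a forecaster see of this step, and what stayed hidden from it? It had the structures, the list of bonds that change, the level and the medium, and it had no number from any calculation. The step as drawn is `CO[C:4]1=[CH:9][C@@H:5]2[C:2](=O)[O:11][C@H:1]1[C:3](SC)=[C:7]2C>>CO[c:4]1[cH:9][cH:5][c:7](C)[c:3](SC)[cH:1]1.O=[C:2]=[O:11]`. As drawn, from left to right, this step is a retro-Diels-Alder loss of carbon dioxide from the bicyclic adduct of a 2-pyrone and an alkyne.

What can be read off the drawing? The reactant holds a six-membered carbon ring with two double bonds, and a bridge of one carbonyl carbon and one oxygen spans that ring. The bridge is attached at C5 through C2 and at C1 through O11. The double bonds are C9-C4 and C7-C3. C4 carries the methoxy group, C3 the methylthio group and C7 the methyl group. The two bonds that break are C5-C2 and C1-O11, and C2 and O11 leave as carbon dioxide. The remaining ring is the benzene ring of the product.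

What had to be judged from this alone? The height of the barrier, the place of the transition state on the path, and the stretch of each breaking bond at that point. The forecaster reasoned that the release of carbon dioxide and the new aromatic ring should make the step strongly exothermic. It reasoned that this driving force should keep the barrier from being high. The forecaster thought that the methoxy, methylthio and methyl groups should lower the barrier somewhat against an unsubstituted parent. It expected the breaking bonds to need only partial stretching before aromatic stabilisation would take over. The forecaster concluded that the transition state should sit near the middle of the path. It expected clear stretching of both bonds there, with C5-C2 the longer of the two.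

Each of these claims now needs a number, and each number needs a convention: barriers are counted from the reactant at its lowest located minimum; unless something else is named they are given in electronic energy, in the gas phase, at ωB97M-V/def2-TZVP//B3LYP-D3(BJ)/def2-SVP. What is the energy balance of the whole step? The calculation arrives at a -38.9 kcal/mol reaction energy in electronic energy between the separate, relaxed molecules of the two sides at ωB97M-V/def2-TZVP//B3LYP-D3(BJ)/def2-SVP in the gas phase. And the climb that has to be paid on the way? It comes out as a barrier of 23.0 kcal/mol in electronic energy above the reactant at its lowest located minimum at ωB97M-V/def2-TZVP//B3LYP-D3(BJ)/def2-SVP in the gas phase. The blind forecast of 29.0 kcal/mol for the barrier in electronic energy above the reactant at its lowest located minimum at ωB97M-V/def2-TZVP//B3LYP-D3(BJ)/def2-SVP in the gas phase came out 6.0 kcal/mol too high.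

How far must the bonds stretch to reach that point? For the carbon-carbon bond the path opens with C5-C2 measuring 1.54 Å at the reactant end of the path, and next comes C5-C2 measuring 1.73 Å at the transition state. The forecast of 2.25 Å for C5-C2 came out 0.52 Å too long. The question now goes to the carbon-oxygen bond, where the path opens with C1-O11 measuring 1.46 Å at the reactant end of the path, and next comes C1-O11 measuring 1.96 Å at the transition state. The forecast of 2.10 Å for C1-O11 came out 0.14 Å too long, which counts as a hit.

A distance alone leaves open how much of a bond is left, and that has to be known too. For that measure, by bond order is meant the Wiberg bond order in the IAO basis, by charge the IAO charge, at B3LYP-D3(BJ)/def2-SVP. The pair that breaks stands at C5-C2 with a bond order of 0.67 at the transition state and C1-O11 with a bond order of 0.43. The bridge itself has O11-C2 with a bond order of 1.41. What of the ring? The two bonds drawn double stand at C9-C4 with a bond order of 1.61 and C7-C3 with a bond order of 1.58. Around C5 the ring has C5-C9 with a bond order of 1.08 and C5-C7 with a bond order of 1.08. Around C1 it has C4-C1 with a bond order of 1.12 and C1-C3 with a bond order of 1.19.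

Has charge moved at the ends of the carbon-oxygen bond? The path opens with O11 with a charge of -0.34 e at the reactant end of the path, and next comes O11 with a charge of -0.41 e at the transition state. For the other end the pair is C1 with a charge of 0.06 e at the reactant end of the path and C1 with a charge of 0.04 e at the transition state.

Where on the path, then, does this structure lie? C5-C2 has made 27% of its change in bond order, and C1-O11 has made 52% of its change in bond order. Along the path the bonds change in one stage, and along the path C5-C2 lags behind C1-O11. The two breaking bonds have made 40% of their change in bond order on average at the transition state. The blind forecast that the transition state would be central does not hold: the transition state is early.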